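For the step `C[C@@:3]1(c2ccccc2)[CH:1]=[CH:9][CH2:2][S:5]1(=O)=O>>C/[C:3](c1ccccc1)=[CH:1]/[CH:9]=[CH2:2].O=[S:5]=O`, which bonds change, how high is the barrier, and where on the path does the transition state lie?

The answer starts from the structures. C3 is a quaternary ring carbon: it carries a methyl group and a phenyl group, and it is bonded to S5 and to C1. C2 is a plain methylene carbon, bonded to S5 and to C9. S5 bears two oxygens and stands between C3 and C2. C1 and C9 each carry one hydrogen and are joined by the double bond of the ring as drawn. The ring as drawn has five members. On the right-hand side the sulfur stands alone with its two oxygens, and C3, C1, C9 and C2 form an open chain with the phenyl and methyl groups on C3. Two bonds break: C3-S5 and C2-S5. C3-C1 rises to a double bond, C9-C2 rises to a double bond, and C1-C9 drops to a single bond.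

The step drawn here, read from left to right, is a cheletropic loss of sulfur dioxide from a 3-sulfolene to a diene.

The forecaster pictured both carbon-sulfur bonds breaking in a single elementary step. It reasoned that the two bonds were not equivalent. The forecaster argued that the phenyl group on C3 should stabilise that carbon as its bond stretched, and that the phenyl ring would gain conjugation with the new diene. The methyl group was thought to add further stabilisation. The forecaster expected C3-S5 to lengthen well ahead of C2-S5, with motion through a single transition state and no intermediate along the way. The forecaster assumed that expulsion of the small molecule from the ring would cost energy overall. It reasoned that a fragmentation of that kind should have its transition state on the later side, with both carbon-sulfur bonds already stretched. The forecaster argued that the benzylic site on C3 and the conjugation with the phenyl ring should bring the barrier below that of the parent ring.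

The answer now goes along the path from the reactant end. Unless something else is named, an energy here is an electronic energy at B3LYP-D3(BJ)/def2-SVP in the gas phase, and a barrier is counted from the minimum at the reactant end of the path. Charges are IAO charges and bond orders are Wiberg bond orders in the IAO basis.

The two carbon-sulfur bonds are the thing to watch, one on the quaternary carbon and one on the methylene carbon. 1% into the stretch of the path in which the bonds change, the electronic energy at B3LYP-D3(BJ)/def2-SVP in the gas phase stands at 3.6 kcal/mol above the minimum at the reactant end of the path; C3-S5 is 1.99 Å long (bond order 0.61), C2-S5 is 1.85 Å long (0.73).

How does the path run between its two ends? The blind forecast that the path would run in one stage holds: the path has a single stage.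

Do the two carbon-sulfur bonds change together or one after the other? The place to look is the point at which each bond passes the middle of its change. C3-S5 reaches half of its change at 41% of the stretch of the path in which the bonds change, and C2-S5 reaches half of its change at 53% of that stretch. The blind forecast that C3-S5 would change before C2-S5 along the path has the numbers leaning in its favour: they put C3-S5 ahead, though not by enough on every measure for a firm call.

Which point of the path is the transition state? The transition state comes at 52% of the stretch of the path in which the bonds change. As for its position, the blind forecast that the transition state would be late does not hold: judged by how far the bond changes have come, the transition state is central.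

How high is the climb? The computed path has a barrier of 17.4 kcal/mol in electronic energy above the minimum at the reactant end of the path at B3LYP-D3(BJ)/def2-SVP in the gas phase. Beside it stands a barrier of 31.4 kcal/mol in electronic energy above the minimum at the reactant end of the path at ωB97M-V/def2-TZVP//B3LYP-D3(BJ)/def2-SVP in the gas phase. Turning to the height, the blind forecast of 30.0 kcal/mol for the barrier in electronic energy above the minimum at the reactant end of the path at B3LYP-D3(BJ)/def2-SVP in the gas phase was 12.6 kcal/mol too high.

Back at the saddle point, the two carbon-sulfur bonds and their bond orders are what remain to read. 52% into the stretch of the path in which the bonds change, the electronic energy at B3LYP-D3(BJ)/def2-SVP in the gas phase stands at 17.4 kcal/mol above the minimum at the reactant end of the path; C3-S5 is 2.49 Å long (bond order 0.24), C2-S5 is 2.22 Å long (0.39). At 52% of that stretch the path is not yet at its end: the energy there lies 18.6 kcal/mol above the minimum at the product end of the path. The step has a reaction energy in electronic energy between the minima at the two ends of the path at B3LYP-D3(BJ)/def2-SVP in the gas phase that comes to -1.2 kcal/mol. On the same geometries the more reliable ωB97M-V/def2-TZVP gives this step a reaction energy of +10.5 kcal/mol. In electronic energy the step is therefore uphill, not downhill.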